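Student: If a paper quotes a barrier for this cycloaddition, how far does the number depend on the level it was obtained at?

Let us begin with the structures. The diene `Cl/[CH:3]=[CH:5]\[CH:2]=[CH2:1]` is a chain of four carbon atoms, C1, C2, C5 and C3. C1 is an unsubstituted methylene end, and C3 at the other end carries the chlorine atom. The partner `O=C1OC[CH:6]=[CH:8]1` is a five-membered lactone ring. Its carbon-carbon double bond joins C6 and C8; C8 stands next to the carbonyl carbon, and C6 stands next to the ring methylene group that is bonded to the ring oxygen.

In the product `O=C1OC[C@@H:6]2[CH2:1][CH:2]=[CH:5][C@@H:3](Cl)[C@H:8]12` two bonds are new. C1-C6 forms, and C3-C8 forms, so the chlorine-bearing carbon ends up bonded to the carbon beside the carbonyl group. C2-C5 rises to a double bond. C1-C2 drops to a single bond, C5-C3 drops to a single bond, and C6-C8 drops to a single bond. At the saddle point the reacting atoms form a ring of six atoms, and the approach is endo.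

The saddle point and the minima on both sides of it were optimised at one level only; every other level is a single point on those geometries. Here is the convention for what comes next: the level is B3LYP-D3(BJ)/def2-SVP in the gas phase and the energies are given in electronic energy, unless something else is named; a barrier is counted from the separated molecules.

How high is the climb at the geometry's own level, and what does each of the other levels give for it? For the geometry's own level the calculation finds a 17.8 kcal/mol barrier in electronic energy above the separated molecules at B3LYP-D3(BJ)/def2-SVP in the gas phase. Going through the other levels by name, one obtains a 20.8 kcal/mol barrier in electronic energy above the separated molecules at M06-2X/6-31G(d)//B3LYP-D3(BJ)/def2-SVP in the gas phase. Next comes a 16.3 kcal/mol barrier in electronic energy above the separated molecules at PBE0-D3(BJ)/def2-SVP//B3LYP-D3(BJ)/def2-SVP in the gas phase. The remaining functional appears with two basis sets, and with the one named here it yields a 24.8 kcal/mol barrier in electronic energy above the separated molecules at ωB97X-D/6-311+G(d,p)//B3LYP-D3(BJ)/def2-SVP in the gas phase. With the other basis set the computed value is a 27.1 kcal/mol barrier in electronic energy above the separated molecules at ωB97X-D/def2-TZVP//B3LYP-D3(BJ)/def2-SVP in the gas phase.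

Now to your question proper: how far, and which way, does each level stand from the geometry's own? I take them in the same order. Set against B3LYP-D3(BJ)/def2-SVP, M06-2X/6-31G(d)//B3LYP-D3(BJ)/def2-SVP raises the barrier, counted from the separated molecules, by 3.0 kcal/mol, both in electronic energy in the gas phase. Set against B3LYP-D3(BJ)/def2-SVP, PBE0-D3(BJ)/def2-SVP//B3LYP-D3(BJ)/def2-SVP lowers the barrier, counted from the separated molecules, by 1.5 kcal/mol, both in electronic energy in the gas phase. Set against B3LYP-D3(BJ)/def2-SVP, ωB97X-D/6-311+G(d,p)//B3LYP-D3(BJ)/def2-SVP raises the barrier, counted from the separated molecules, by 7.0 kcal/mol, both in electronic energy in the gas phase. Set against B3LYP-D3(BJ)/def2-SVP, ωB97X-D/def2-TZVP//B3LYP-D3(BJ)/def2-SVP raises the barrier, counted from the separated molecules, by 9.3 kcal/mol, both in electronic energy in the gas phase.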